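`[CH:7]#[N+:2][NH-:1].Fc1ccccc1C[C:4]#[CH:9]`

The ring in which the bonds change has five atoms, C7, N2, N1, C9 and C4, and they carry these labels in the reaction as drawn: `[CH:7]#[N+:2][NH-:1].Fc1ccccc1C[C:4]#[CH:9]>>Fc1ccccc1C[c:4]1[cH:7][n:2][nH:1][cH:9]1`. The step drawn here, read from left to right, is a 1,3-dipolar cycloaddition of a nitrile imine to an alkyne. Two partners stand on the left. In one, C7 is a carbon with a single hydrogen, triply bonded to N2, which bears the formal positive charge, while N1, next to N2, bears a hydrogen and the formal negative charge. In the other, C4 and C9 are the two carbons of the triple bond: C9 is the terminal carbon with its hydrogen, and C4 carries a methylene group that links it to a fluorinated benzene ring. Two bonds form, C7-C4 and N1-C9, and the five atoms close into a ring with N1 and N2 adjacent. That ring carries the methylene group on C4, and N1 keeps its hydrogen.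

How high is the saddle point on the way to that ring? And how many different numbers can that one saddle point carry, depending on the kind of energy quoted?

The setting, unless another is named: electronic energy, ωB97M-V/def2-TZVP//B3LYP-D3(BJ)/def2-SVP, the gas phase, with a barrier measured from the complex of the two partners. For this setting the calculation finds a barrier of 12.9 kcal/mol at ωB97M-V/def2-TZVP//B3LYP-D3(BJ)/def2-SVP in the gas phase, in electronic energy, above the complex of the two partners. Zero-point energy is the next term to enter, and with it the same saddle point carries a barrier of 13.4 kcal/mol at ωB97M-V/def2-TZVP//B3LYP-D3(BJ)/def2-SVP in the gas phase, in electronic energy with zero-point energy, above the complex of the two partners. Going from electronic energy to electronic energy with zero-point energy at B3LYP-D3(BJ)/def2-SVP in the gas phase moves the barrier, counted from the complex of the two partners, by 0.5 kcal/mol: the two values count as about the same. Enthalpy comes next, with a barrier of 12.3 kcal/mol at ωB97M-V/def2-TZVP//B3LYP-D3(BJ)/def2-SVP in the gas phase, in enthalpy, above the complex of the two partners. Going from electronic energy to enthalpy at B3LYP-D3(BJ)/def2-SVP in the gas phase moves the barrier, counted from the complex of the two partners, by 0.6 kcal/mol: the two values count as about the same. The step to the harmonic free energy brings a barrier of 16.5 kcal/mol at ωB97M-V/def2-TZVP//B3LYP-D3(BJ)/def2-SVP in the gas phase, in free energy (harmonic, 1 atm), above the complex of the two partners. Going from electronic energy to free energy (harmonic, 1 atm) at B3LYP-D3(BJ)/def2-SVP in the gas phase raises the barrier, counted from the complex of the two partners, by 3.6 kcal/mol. The treatment of the low modes then gives a barrier of 15.2 kcal/mol at ωB97M-V/def2-TZVP//B3LYP-D3(BJ)/def2-SVP in the gas phase, in free energy (low modes after Grimme, 1 atm), above the complex of the two partners. Going from electronic energy to free energy (low modes after Grimme, 1 atm) at B3LYP-D3(BJ)/def2-SVP in the gas phase raises the barrier, counted from the complex of the two partners, by 2.3 kcal/mol.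

A standard state fixes the reference at which each species is counted in a free energy, a pressure for a gas and a molar concentration for a dissolved species. On the molar standard state the calculation has a barrier of 16.5 kcal/mol at ωB97M-V/def2-TZVP//B3LYP-D3(BJ)/def2-SVP in the gas phase, in free energy (harmonic, 1 M), above the complex of the two partners, and beside it a barrier of 15.2 kcal/mol at ωB97M-V/def2-TZVP//B3LYP-D3(BJ)/def2-SVP in the gas phase, in free energy (low modes after Grimme, 1 M), above the complex of the two partners.

Where does the step lead? The path ends with a reaction energy of -104.1 kcal/mol at B3LYP-D3(BJ)/def2-SVP in the gas phase, in electronic energy, between the minima at the two ends of the path. The same path shows a reaction energy of -106.0 kcal/mol at ωB97M-V/def2-TZVP//B3LYP-D3(BJ)/def2-SVP in the gas phase, in electronic energy, between the minima at the two ends of the path.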